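Here is the problem for today. Take the reaction `C[C:9](C)=[CH2:1].C[N:8]([OH:3])[O:4]N>>C[N:8]=[O:3].C[C:9](C)([O:4]N)[CH3:1]`, in which the alkene `C=C(C)C` meets `CN(O)ON` and the products are `CN=O` and `CC(C)(C)ON`. How high is the barrier, and what is the reaction energy?
The RGD1 data set reports no path followed from this saddle point at a DFT level; it assigned the saddle point to this reaction with a trained classifier. The saddle point and the energies are the set's: electronic energies at B3LYP-D3/TZVP in the gas phase, each side as the set optimised it, each molecule on its own. Ours, at B3LYP-D3(BJ)/def2-SVP on the set's geometries, are the bond orders (Wiberg, IAO basis) and the IAO charges.

Now the solution, and you begin with the structures. In the reactants H3 is bonded to O3, and both O3 and O4 are bonded to N8. In the products the former H3 is bonded to C1 and O4 to C9. So you can write the list: C1-H3 forms, C9-O4 forms, H3-O3 breaks and O4-N8 breaks. The double bond C9-C1 drops to a single bond, and N8-O3 rises to a double bond. Count the reacting atoms round: C1, H3, O3, N8, O4, C9. That is a ring of six atoms at the transition state.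

What does that ring look like? The optimised saddle point has C1-H3 at 1.24 Å and C9-O4 at 2.34 Å and H3-O3 at 1.42 Å and O4-N8 at 1.88 Å at the transition state.

Which of the two new bonds has come further? On that point, at the transition state, C1-H3 is further along than C9-O4: C1-H3 has made 59% of its change in bond order at the transition state, and C9-O4 has made 20% of its change in bond order.

And the two breaking bonds? Here H3-O3 has made 66% of its change in bond order, while O4-N8 has made 47% of its change in bond order.

Where does the saddle point stand between the two sides? By the bond orders, this is a central transition state, and on average the four forming and breaking bonds stand at 48% of their change in bond order at the transition state.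

How high is the climb? The calculation finds a barrier above the separate reactants that comes to 28.3 kcal/mol.

What do the two sides differ by? The computed result is a -16.7 kcal/mol reaction energy.

And the way back? For the reverse reaction you have a reverse barrier of 45.0 kcal/mol above the separate products.

Answer: a barrier of 28.3 kcal/mol above the separate reactants at B3LYP-D3/TZVP; a reaction energy of -16.7 kcal/mol at B3LYP-D3/TZVP. A second calculation, at the more reliable ωB97M-V/def2-TZVP//B3LYP-D3(BJ)/def2-SVP and with each molecule at its lowest located minimum, gives this step a forward barrier of 39.0 kcal/mol and a reaction energy of -21.8 kcal/mol.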